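`O=C(NN1CCCCC1)c1c(CNS(=O)(=O)N2CCCC2)[c:2](-[c:3]2ccc(C#Cc3ccc(C(F)(F)F)cc3)s2)[n:4](-[c:9]2[c:6]([Cl:8])cc(Cl)c[cH:10]2)[cH:7]1`

A pyrrole sits at the centre of this molecule. Its nitrogen N4 carries a dichlorophenyl ring through C9, and its carbon C2 carries a thiophene through C3. The far end of that thiophene runs along an alkyne to a phenyl ring bearing a trifluoromethyl group. The pyrrole carbon after C2 holds a methylene arm ending in a sulfamide on a pyrrolidine, and the carbon after that holds an amide whose nitrogen is bonded to the nitrogen of a piperidine. Here is the drawing: `O=C(NN1CCCCC1)c1c(CNS(=O)(=O)N2CCCC2)[c:2](-[c:3]2ccc(C#Cc3ccc(C(F)(F)F)cc3)s2)[n:4](-[c:9]2[c:6]([Cl:8])cc(Cl)c[cH:10]2)[cH:7]1`. The source of geometries and energies is a neural network potential named OrbMol v2. The bond to watch is N4-C9. No bond forms or breaks: this is the passage of two linked aromatic rings through one plane. Of the four atoms beside the axis, C6 bears a chlorine, C10 bears a hydrogen, C2 bears an aryl ring and C7 bears a hydrogen. Going through the plane brings C2 past C10 and C7 past C6.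

The forecaster reasoned that this was the favourable passage, in which the large groups never faced each other, and judged the barrier moderate, short of locking the axis. An unsubstituted aryl on pyrrole cost little to bring into plane, the forecaster recalled, as the pyrrole ring splayed its neighbours outward. The chlorine pressing on its pyrrole hydrogen was counted as a real addition, and the thienyl against the phenyl hydrogen as a somewhat larger one, softened by the thiophene turning to present its thin face. The forecaster also judged that the methylene sulfonyl arm held the thiophene turned already and buttressed it toward the aryl, while the amide carbonyl stiffened H7 a little. Loss of the nitrogen-to-aryl stabilisation of the twisted form, partly offset by conjugation gained in the plane, went into the sum as well, though the forecaster was mistaken to count such a loss, since donation from the nitrogen into the aryl ring grows as the rings come into one plane. For the start, the forecaster reasoned that both ortho contacts favoured a strong twist, yet the unequal chlorine and thienyl sides were thought to tilt the aryl a little away from a right angle.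

Now to the calculation and its verdicts. Counting starts at the starting minimum, with gas-phase electronic energy, except where stated. The passage needs a climb of 13.1 kcal/mol in electronic energy to the saddle point, and it carries a free energy barrier of 14.2 kcal/mol at 298 K (low modes treated after Grimme). The path was followed from a single initial conformer. The guess of 13.0 kcal/mol for the barrier in electronic energy proved 0.1 kcal/mol too low. The end lies at 0.2 kcal/mol in electronic energy against the start, which counts as level, and the free energy of the step at 298 K comes to 0.3 kcal/mol. The potential was trained to match ωB97M-V in def2-TZVPD.

For the shape of the path, start with the ring planes. In the first minimum the angle between the two ring planes is about 70°, at the transition state 4°, in the second minimum about 80°. The forecast of 71° for the twist at the start was about 1° too wide. At the saddle point the dihedral angle C2-N4-C9-C6 comes to 174°. Then come the contacts, edge by edge. On the edge where C2 faces C10, the closest contact at the transition state is C3···H10 at 2.13 Å. Where C7 passes C6, the nearest approach is H7···Cl8 at 2.25 Å. The frame around the axis comes next. The angle N4-C9-C6 reads 126° in the transition state, against 121° in the first minimum and 121° in the second minimum. N4-C9 runs from 1.42 Å in the first minimum to 1.43 Å in the transition state and to 1.42 Å in the second minimum. One further motion belongs to the picture. A turn about C2-C3 comes with the motion. Only this passage was computed, not the one that brings C2 past C6.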